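In `CC[N+:6](=[CH2:5])[O-:9].FC[C:8]#[CH:3]>>CC[N:6]1[CH2:5][CH:3]=[C:8](CF)[O:9]1` the bonds to be made are C5-C3 and O9-C8; no bond is drawn as broken outright. As drawn, from left to right, this step is a 1,3-dipolar cycloaddition of a nitrone to an alkyne. The nitrone has a methylene end, C5, joined by a double bond to N6, which bears an ethyl group and a formal positive charge; O9, also on N6, bears a formal negative charge. The alkyne is terminal: C3 carries one hydrogen, and C8 carries a fluoromethyl group. C5-N6 drops to a single bond, and C3-C8, a triple bond in the alkyne, is a double bond in the product. The product is a neutral ring of five atoms, N6, C5, C3, C8 and O9, with no formal charge on N6 or O9. A barrier is counted from the separated molecules; one level serves throughout, B3LYP-D3(BJ)/def2-SVP, and the energies are electronic; the geometries are those optimised in the gas phase, and a solvent model enters by single-point energies on them. This step has a barrier of 5.3 kcal/mol in the gas phase and one of 7.1 kcal/mol in a conductor-like polarizable continuum model of toluene, a shift of +1.8 kcal/mol with the change of medium. With 474 steps of this class counted, the shift of the barrier has +2.1 kcal/mol as its median and +1.3 kcal/mol to +2.7 kcal/mol as the span of eight in ten; this step is one of the counted; it lies within that span. As for a further step of this class, the estimate of the barrier in the conductor-like model of toluene is the value in the gas phase plus 2.1 kcal/mol; the margin on that is 0.8 kcal/mol, the farthest that the span runs from its median; the margin takes up the spread of the shift: how near a continuum model comes to a real solvent is another matter. Carried out on this step, the rule gives 5.3 kcal/mol plus 2.1 kcal/mol, that is 7.4 kcal/mol; in the conductor-like model of toluene the calculation finds 7.1 kcal/mol, and that leaves 0.3 kcal/mol, inside the margin; with nothing added the gap would be 1.8 kcal/mol.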